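As drawn, the nitrile oxide `N#C[C:1]#[N+:5][O-:7]` carries a cyano group on its carbon end C1, and its oxygen end O7 bears the formal negative charge. The alkene `N#C[C:6]1=[CH:9]CCC1` sits in a ring of five carbons, with a cyano group on C6 and a hydrogen on C9. In the product `N#C[C:1]1=[N:5][O:7][C@@H:9]2CCC[C@:6]12C#N` the bond C1-C6 forms and the bond O7-C9 forms, so C6 ends up bonded to four carbons at the ring fusion.

The forecaster reasoned that a cyano group on each partner would leave neither of them a good nucleophile. It thought that this pairing should make the climb harder than with unsubstituted partners. The forecaster argued that a dipole of this kind should nevertheless react readily. For the reaction energy, the forecaster reasoned that trading two pi bonds for two sigma bonds should release a great deal. It expected the lost conjugation of the alkene's cyano group and the new quaternary carbon to take something away from that release.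

A convention comes before any value: energies are given in electronic energy at ωB97M-V/def2-TZVP//B3LYP-D3(BJ)/def2-SVP in the gas phase, unless something else is named, and a barrier is counted from the separated molecules. For the saddle point the calculation finds a 13.6 kcal/mol barrier in electronic energy above the separated molecules at ωB97M-V/def2-TZVP//B3LYP-D3(BJ)/def2-SVP in the gas phase. The blind forecast of 13.0 kcal/mol for the barrier in electronic energy above the separated molecules at ωB97M-V/def2-TZVP//B3LYP-D3(BJ)/def2-SVP in the gas phase came out 0.6 kcal/mol too low, which counts as a hit. On the side of the product stands a reaction energy in electronic energy between the separate, relaxed molecules of the two sides at ωB97M-V/def2-TZVP//B3LYP-D3(BJ)/def2-SVP in the gas phase that comes to -49.0 kcal/mol. As to that release, the blind forecast of -41.0 kcal/mol for the reaction energy in electronic energy between the separate, relaxed molecules of the two sides at ωB97M-V/def2-TZVP//B3LYP-D3(BJ)/def2-SVP in the gas phase came out 8.0 kcal/mol too high.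

The same saddle point can be quoted in other kinds of energy. With the vibrations at their lowest level included, going from electronic energy to electronic energy with zero-point energy at B3LYP-D3(BJ)/def2-SVP in the gas phase moves the barrier, counted from the separated molecules, by 0.1 kcal/mol, which counts as about the same. One kind further on, going from electronic energy to enthalpy at B3LYP-D3(BJ)/def2-SVP in the gas phase moves the barrier, counted from the separated molecules, by 0.4 kcal/mol, which counts as about the same. The free energy of activation is the free-energy difference between the transition state and the chosen starting point, enthalpy and entropy both counted at a stated temperature and standard state. In the harmonic treatment the result is a 25.1 kcal/mol barrier in free energy (harmonic, 1 atm) above the separated molecules at ωB97M-V/def2-TZVP//B3LYP-D3(BJ)/def2-SVP in the gas phase. Treating the low modes differently leads to a 25.6 kcal/mol barrier in free energy (low modes after Grimme, 1 atm) above the separated molecules at ωB97M-V/def2-TZVP//B3LYP-D3(BJ)/def2-SVP in the gas phase. A change of standard state leaves a 23.7 kcal/mol barrier in free energy (low modes after Grimme, 1 M) above the separated molecules at ωB97M-V/def2-TZVP//B3LYP-D3(BJ)/def2-SVP in the gas phase.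

There remains the starting point of the count. The two partners form a complex on their way, and from it the optimised structures yield a 17.3 kcal/mol barrier in electronic energy above the complex of the two partners at ωB97M-V/def2-TZVP//B3LYP-D3(BJ)/def2-SVP in the gas phase. At the level of the geometries, counted from the complex of the two partners the barrier in electronic energy at B3LYP-D3(BJ)/def2-SVP in the gas phase is 5.1 kcal/mol higher than counted from the separated molecules. One caution: in a basis of this size each partner borrows the other's basis functions once the two are close, which lowers the complex and the transition state by a few kcal/mol against the separated molecules (basis-set superposition).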